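`C[Si](C)(C)O[C@H:4]1[CH:7]=[N:9][CH2:1]1`

A trimethylsilyloxy group sits on C4 of `C[Si](C)(C)O[C@H:4]1[CH:7]=[N:9][CH2:1]1`, and C4 also carries one hydrogen and is bonded to C1 and C7. C1 is a methylene carbon joined to N9, and C7 carries one hydrogen and a double bond to N9. The silyl ether oxygen thus stands directly on one end of the C4-C1 bond, and the other end of that bond bears two hydrogens. The drawn molecule holds a four-membered ring of three carbons and one nitrogen, and it has one defined stereocentre. The step as drawn is `C[Si](C)(C)O[C@H:4]1[CH:7]=[N:9][CH2:1]1>>C[Si](C)(C)O/[CH:4]=[CH:7]/[N:9]=[CH2:1]`. As drawn, from left to right, this step is a four-electron ring opening of a 1-azetine.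

Reading the two sides atom by atom, C4-C1 breaks and the ring opens to a chain. C4-C7 rises to a double bond. N9-C1 rises to a double bond. C7-N9 drops to a single bond. No new connection between atoms appears, and the stereocentre is lost. The drawn chain has its oxygen and N9 on opposite sides of the new carbon-carbon double bond.

One bond that breaks and three that change order leave several matters open. How far does C4-C1 stretch on the way to the saddle point? Do the other three bonds shift within the same stretch of the path, or in a separate one? Does charge move between the two ends of the breaking bond? Where does the saddle point lie between ring and chain, and how high is it?

In what follows, the bond orders are of Wiberg's kind, in the IAO basis and the charges are IAO charges, at B3LYP-D3(BJ)/def2-SVP. The optimised ring has C4-C1 measuring 1.57 Å at the reactant end of the path, and the saddle structure has C4-C1 measuring 2.10 Å at the transition state. The same structure carries a C4-C1 bond order of 0.55; C4-C1 stands at 46% of its change in bond order. The neighbouring bonds stand at a C4-C7 bond order of 1.25, an N9-C1 bond order of 1.32 and a C7-N9 bond order of 1.62.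

The two ends of the breaking bond start as C4 with a charge of 0.07 e at the reactant end of the path and C1 with a charge of -0.15 e. At the saddle point the calculation has C4 with a charge of 0.03 e at the transition state and C1 with a charge of -0.17 e.

What is the shape of the path? Along the path the bonds change in one stage, and this is a central transition state.

The height remains open. Barriers are counted from the reactant at its lowest located minimum; unless something else is named they are given in electronic energy, in the gas phase, at ωB97M-V/def2-TZVP//B3LYP-D3(BJ)/def2-SVP. The opening of the ring costs a 28.3 kcal/mol barrier in electronic energy above the reactant at its lowest located minimum at ωB97M-V/def2-TZVP//B3LYP-D3(BJ)/def2-SVP in the gas phase. Where does the step end? For the whole step the calculation gives a reaction energy of -8.0 kcal/mol in electronic energy between the separate, relaxed molecules of the two sides at ωB97M-V/def2-TZVP//B3LYP-D3(BJ)/def2-SVP in the gas phase.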